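I start with the two molecules as drawn. The diene is `Br[C:1]([CH:9]=[CH2:7])=[CH2:6]`. Bromine sits on C1, an inner carbon of the diene. C6 is the methylene end next to it. C9 is the other inner carbon, and C7 is its methylene end. The partner is `O=C1C=C(F)C(=O)[CH:5]=[CH:8]1`, a six-membered ring with two carbonyl groups. It has two ring double bonds. One bears fluorine. The other, C8-C5, bears only hydrogen, and each of its carbons is joined to a carbonyl carbon. That is the one that reacts.

Now the bonds. C7-C8 forms. C6-C5 forms. C7-C9 drops to a single bond, and C1-C6 drops to a single bond. C8-C5 drops to a single bond as well. C9-C1 rises to a double bond. The product is `O=C1C=C(F)C(=O)[C@@H:5]2[CH2:6][C:1](Br)=[CH:9][CH2:7][C@H:8]12`. A new six-membered ring is fused to the old one, and bromine ends up on the new double bond. C5, the ring carbon that bonds to C6, is joined to the carbonyl carbon next to the fluorine-bearing carbon.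

At the saddle point the reacting atoms form a ring of six atoms, and the approach is endo.

What is still open? How high is the barrier? And how much does the number depend on the level named beside it? I need a convention before any energy. For what comes next, the level is B3LYP-D3(BJ)/def2-SVP in the gas phase and the energies are given in electronic energy, unless something else is named; a barrier is counted from the separated molecules. All other levels are single points on the geometries optimised at that level.

I take the barriers one level at a time, starting with the geometry's own level. There the calculation finds a barrier of 6.2 kcal/mol in electronic energy above the separated molecules at B3LYP-D3(BJ)/def2-SVP in the gas phase. Next I look at the same functional name with the correction left off, which yields a barrier of 19.4 kcal/mol in electronic energy above the separated molecules at B3LYP/def2-SVP//B3LYP-D3(BJ)/def2-SVP in the gas phase. Then the other basis set, with a barrier of 5.8 kcal/mol in electronic energy above the separated molecules at B3LYP-D3(BJ)/6-31G(d)//B3LYP-D3(BJ)/def2-SVP in the gas phase. Then comes a barrier of 7.5 kcal/mol in electronic energy above the separated molecules at PBE0-D3(BJ)/def2-TZVP//B3LYP-D3(BJ)/def2-SVP in the gas phase. The remaining one has a barrier of 10.6 kcal/mol in electronic energy above the separated molecules at ωB97X-D/def2-SVP//B3LYP-D3(BJ)/def2-SVP in the gas phase.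

Now the reaction energies, only two of them. The geometry's own level has a reaction energy in electronic energy between the separate, relaxed molecules of the two sides at B3LYP-D3(BJ)/def2-SVP in the gas phase that comes to -44.6 kcal/mol. I set beside it a reaction energy in electronic energy between the separate, relaxed molecules of the two sides at ωB97X-D/def2-SVP//B3LYP-D3(BJ)/def2-SVP in the gas phase that comes to -53.5 kcal/mol.

Now the shifts, in the same order of levels. In electronic energy in the gas phase, the change from B3LYP-D3(BJ)/def2-SVP to B3LYP/def2-SVP//B3LYP-D3(BJ)/def2-SVP raises the barrier, counted from the separated molecules, by 13.2 kcal/mol. In electronic energy in the gas phase, the change from B3LYP-D3(BJ)/def2-SVP to B3LYP-D3(BJ)/6-31G(d)//B3LYP-D3(BJ)/def2-SVP moves the barrier, counted from the separated molecules, by 0.4 kcal/mol, which counts as about the same. In electronic energy in the gas phase, the change from B3LYP-D3(BJ)/def2-SVP to PBE0-D3(BJ)/def2-TZVP//B3LYP-D3(BJ)/def2-SVP raises the barrier, counted from the separated molecules, by 1.3 kcal/mol. In electronic energy in the gas phase, the change from B3LYP-D3(BJ)/def2-SVP to ωB97X-D/def2-SVP//B3LYP-D3(BJ)/def2-SVP raises the barrier, counted from the separated molecules, by 4.5 kcal/mol. Outside that comparison, ωB97M-V/def2-TZVP, which benchmarks usually find more accurate, gives this step a barrier of 13.1 kcal/mol and a reaction energy of -45.9 kcal/mol on the same geometries.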